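Question: for the ring opening of `O=[C:4]1[CH:7]=[C:6](O)[CH2:8]1` to `C=C(O)C=C=O`, how high is the barrier at each of the levels applied to the same set of stationary points, and how much does the number move from one level to the next?

Answer. One bond has to go: C8-C4 breaks. Nothing new is made between atoms that were unconnected. The remaining three bonds among the reacting atoms are redrawn. C8-C6 rises to a double bond, C6-C7 drops to a single bond, and C4-C7 rises to a double bond. With labels the step is `O=[C:4]1[CH:7]=[C:6](O)[CH2:8]1>>O=[C:4]=[CH:7][C:6](O)=[CH2:8]`. In the reactant, C4 carries the carbonyl oxygen, C6 carries the hydroxyl group, C7 is the ring carbon between them, and C8 is the methylene carbon that joins C6 back to C4. In the product C8 is a terminal methylene end, and C4 holds two double bonds, one to oxygen and one to C7. At the saddle point the reacting atoms form a ring of four atoms.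

The saddle point and the minima on both sides of it were optimised at B3LYP-D3(BJ)/def2-SVP in the gas phase; each of the other levels is a single point on those structures. Three things are open. How high is the climb at the level of the geometries? What do the other levels give for it? By how much does each of them move it?

The convention comes before any energy: barriers are counted from the minimum at the reactant end of the path; unless something else is named they are given in electronic energy, in the gas phase, at B3LYP-D3(BJ)/def2-SVP.

For the climb itself, the calculation gives a 21.5 kcal/mol barrier in electronic energy above the minimum at the reactant end of the path at B3LYP-D3(BJ)/def2-SVP in the gas phase. On leaving out the dispersion term it gives a 22.0 kcal/mol barrier in electronic energy above the minimum at the reactant end of the path at B3LYP/def2-SVP//B3LYP-D3(BJ)/def2-SVP in the gas phase. The third level yields a 24.2 kcal/mol barrier in electronic energy above the minimum at the reactant end of the path at ωB97M-V/def2-TZVP//B3LYP-D3(BJ)/def2-SVP in the gas phase.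

The reaction energies are taken in the same order of levels. The calculation gives a reaction energy in electronic energy between the minima at the two ends of the path at B3LYP-D3(BJ)/def2-SVP in the gas phase that comes to 1.3 kcal/mol. Next comes a reaction energy in electronic energy between the minima at the two ends of the path at B3LYP/def2-SVP//B3LYP-D3(BJ)/def2-SVP in the gas phase that comes to 1.4 kcal/mol. The third level yields a reaction energy in electronic energy between the minima at the two ends of the path at ωB97M-V/def2-TZVP//B3LYP-D3(BJ)/def2-SVP in the gas phase that comes to 2.4 kcal/mol.

Now the shifts of the barrier. As the calculation has it, at B3LYP-D3(BJ)/def2-SVP, in electronic energy, the D3(BJ) dispersion term moves the barrier, counted from the minimum at the reactant end of the path, by 0.5 kcal/mol, which counts as about the same. For the third level, the calculation finds that, set against B3LYP-D3(BJ)/def2-SVP, ωB97M-V/def2-TZVP//B3LYP-D3(BJ)/def2-SVP raises the barrier, counted from the minimum at the reactant end of the path, by 2.7 kcal/mol, both in electronic energy in the gas phase.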